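`COC(=O)[CH:8]=[N+:1]=[N-:2].Fc1cc(F)cc(C[C:9]#[CH:5])c1>>COC(=O)[C@@H:8]1[N:1]=[N:2][C:9](Cc2cc(F)cc(F)c2)=[CH:5]1`

`[CH2:8]=[N+:1]=[N-:2].Fc1cc(F)cc(C[C:9]#[CH:5])c1>>Fc1cc(F)cc(C[C:9]2=[CH:5][CH2:8][N:1]=[N:2]2)c1`

The pair shown is made of two reactions of a single class: each time, from left to right as drawn, a 1,3-dipolar cycloaddition of a diazo compound to an alkyne.

Only one thing changes between the two drawings: the methoxycarbonyl member has a methoxycarbonyl group on C8, and the hydrogen member has a hydrogen atom in that spot. Left-hand side of each reaction: two separate molecules. One is the diazo compound, with the chain C8, N1, N2, a positive formal charge on N1 and a negative one on N2. Its C8 bears one hydrogen and the ester group in the methoxycarbonyl member, and two hydrogens in the hydrogen member. The other molecule is the same alkyne in both members: C5 is the terminal carbon, triple-bonded to C9, and C9 carries a methylene linked to a benzene ring with two fluorine atoms.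

Right-hand side of each: one molecule, with a five-membered ring made of C8, N1, N2, C9 and C5. Two new bonds are there, C8-C5 and N2-C9. No bond of the left-hand side is gone. C8-N1 drops to a single bond, C5-C9 is drawn as a double bond where the left-hand side has a triple bond, and the formal charges on N1 and N2 are gone.

Where the changed group sits: directly on C8, on both sides, so on an atom whose bonds change. On the right-hand side, C8 is the ring carbon bonded to N1 and C5, and it bears the ester group and one hydrogen in the methoxycarbonyl member and two hydrogens in the hydrogen member.

Only the level changes; the reaction energies stay electronic and in the gas phase; at neither level is a structure relaxed again: reactants and products stand as optimised at B3LYP-D3(BJ)/def2-SVP; a difference of 1.0 kcal/mol or less is too close to call; above that, the lower reaction energy is the more negative or less positive one; either member's reaction energy is a difference between the separate, relaxed molecules of the two sides: right-hand side less left-hand side.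

At B3LYP/def2-SVP the reaction energy of the methoxycarbonyl member is -40.1 kcal/mol and that of the hydrogen member -51.0 kcal/mol; the difference comes to 10.9 kcal/mol, and the lower value belongs to the hydrogen member.

The reaction energies at B3LYP-D3(BJ)/def2-SVP are -48.3 kcal/mol (the methoxycarbonyl member) and -56.2 kcal/mol (the hydrogen member): a difference of 7.9 kcal/mol, and the hydrogen member lies lower.

On paper, the hydrogen member's reaction forwards and the methoxycarbonyl member's backwards add up to an exchange, whose energy is the hydrogen member's reaction energy less the methoxycarbonyl member's.

As the level changes, the methoxycarbonyl member's reaction energy shifts by -8.2 kcal/mol, the hydrogen member's by -5.2 kcal/mol; the difference between the two changes by 3.0 kcal/mol, from -10.9 kcal/mol to -7.9 kcal/mol.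

From 491 reactions of this class 566 pairs were formed and counted: one reaction energy shifts by 6.8 kcal/mol and a pair's difference by 0.8 kcal/mol (median sizes); in eight pairs out of ten the difference changes by 1.6 kcal/mol at most; 415 pairs can be ranked at B3LYP/def2-SVP, and at B3LYP-D3(BJ)/def2-SVP the ranking is unchanged in 372, reversed in 7 and lost, as too close, in 36; this pair is one of the pairs counted for the class.

If a pair is a new one of this class, carry the difference at B3LYP/def2-SVP over unchanged; eight times out of ten the difference at B3LYP-D3(BJ)/def2-SVP lies within 1.6 kcal/mol of that; the lower member stays the lower in 372 of 415 pairs that can be ranked; single reaction energies are shifted at least twice as much, 6.8 kcal/mol against 0.8 kcal/mol in the median; what is measured is the change of level, not the error of either level.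

The rule, applied to this pair, misses by 3.0 kcal/mol, outside the 1.6 kcal/mol allowed; and the hydrogen member keeps the lower reaction energy from B3LYP/def2-SVP to B3LYP-D3(BJ)/def2-SVP.

How often such an estimate holds was counted on some computed cases of the class; for further cases it may hold less often.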